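The question is how high the barrier of the step `CC(=O)/[N:2]=[C:5](\[S-])[NH2+:1]c1ccc(C#N)cc1.[OH2:3]>>CC(=O)[NH:2][C:5](=S)[NH:1]c1ccc(C#N)cc1.[OH2:3]` lies and what its transition state looks like.

From the structures the forecaster reasoned that the aryl ring with its cyano group would make the positively charged N1 a strong acid ready to release H1. The step drawn here, read from left to right, is a proton transfer step of an addition of a nitrogen nucleophile to a heterocumulene (the proton moves in the zwitterion over one relay molecule). Partner A is `CC(=O)/[N:2]=[C:5](\[S-])[NH2+:1]c1ccc(C#N)cc1`, which bears N1, N2, C5 and H1, and partner B is `[OH2:3]`, which bears O3 and H3.

Reading the drawing from left to right, partner A has N1 bearing the aryl ring, H1 and a formal positive charge. C5 bears a sulfur with a formal negative charge, and N2 bears the acetyl group and is drawn with a double bond to C5. Partner B is one water molecule. Two bonds form, H1-O3 and N2-H3, and two break, H1-N1 and O3-H3, while N2-C5 drops to a single bond. On the right-hand side the sulfur is drawn with a double bond to C5, N1 keeps one hydrogen and no formal charge, and the large molecule is neutral. H1 ends on the oxygen and H3 ends on N2.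

The forecaster judged partner A to be the less stable form, because the neutral product would keep both nitrogen lone pairs in conjugation with the thiocarbonyl and the acyl group. The forecaster assumed that N2 would be a weak base next to its acetyl group, but it reasoned that the acidic hydrogen on N1 and the downhill drive should still make the cyclic relay easy. The forecaster argued that the polarizable continuum should lower the cost of the charge-separated arrangement further. From all this the forecaster guessed a figure for the barrier. The forecaster concluded that a downhill step driven by the acidic proton should have an early transition state. H1 was thought to have only begun to leave N1. The forecaster expected the forming N2-H3 bond to lag and O3 to hold H3 more tightly than N2 would. It guessed a length for each of the two bonds H1-N1 and N2-H3.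

The energies are the next question. The level is PBE0-D3(BJ)/def2-TZVP//B3LYP-D3(BJ)/ma-def2-SVP (with p functions on hydrogen) in a conductor-like polarizable continuum model of water and the energies are given in free energy (low modes after Grimme, 1 atm), unless something else is named; a barrier is counted from the separated molecules; the geometries were optimised in that medium too. For the overall step the calculation finds a reaction energy in free energy (low modes after Grimme, 1 atm) between the separate, relaxed molecules of the two sides at PBE0-D3(BJ)/def2-TZVP//B3LYP-D3(BJ)/ma-def2-SVP (with p functions on hydrogen) in a conductor-like polarizable continuum model of water that comes to -30.6 kcal/mol. The height of the climb comes out as a barrier in free energy (low modes after Grimme, 1 atm) above the separated molecules at PBE0-D3(BJ)/def2-TZVP//B3LYP-D3(BJ)/ma-def2-SVP (with p functions on hydrogen) in a conductor-like polarizable continuum model of water that comes to 9.3 kcal/mol. The blind forecast of 7.0 kcal/mol for the barrier in free energy (low modes after Grimme, 1 atm) above the separated molecules at PBE0-D3(BJ)/def2-TZVP//B3LYP-D3(BJ)/ma-def2-SVP (with p functions on hydrogen) in a conductor-like polarizable continuum model of water came out 2.3 kcal/mol too low.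

What does it cost to bring each partner into its shape at the saddle? The electronic distortion energy of partner B at B3LYP-D3(BJ)/ma-def2-SVP (with p functions on hydrogen) in a conductor-like polarizable continuum model of water, 4.1 kcal/mol, is smaller than that of partner A, 33.1 kcal/mol. The same geometry carries an electronic interaction energy of -36.7 kcal/mol between the two distorted partners at the transition state at B3LYP-D3(BJ)/ma-def2-SVP (with p functions on hydrogen) in a conductor-like polarizable continuum model of water. For the orbitals of the separate partners, the gap from the HOMO of partner A to the LUMO of partner B at B3LYP-D3(BJ)/ma-def2-SVP (with p functions on hydrogen), 7.7 eV, is larger than the gap from the HOMO of partner B to the LUMO of partner A at B3LYP-D3(BJ)/ma-def2-SVP (with p functions on hydrogen), 6.6 eV.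

Two questions remain: where the two hydrogens on the move stand, and how much of each bond change has happened. On the side of N1 the path opens with H1-N1 at 1.06 Å at the reactant end of the path and arrives at H1-N1 at 1.39 Å at the transition state. The forecast of 1.22 Å for H1-N1 came out 0.17 Å too short. On the side of N2 the optimised structure has N2-H3 at 1.58 Å, and the path ends with N2-H3 at 1.04 Å at the product end of the path. The blind forecast of 1.35 Å for N2-H3 at the transition state came out 0.23 Å too short. O3 stands between the two hydrogens, with H1-O3 at 1.15 Å and O3-H3 at 1.05 Å.

How far has each bond come? By bond order is meant the Wiberg bond order in the IAO basis, by charge the IAO charge, at B3LYP-D3(BJ)/ma-def2-SVP (with p functions on hydrogen). Of the two bonds that form, the bond order of H1-O3 at the transition state, 0.50, is larger than that of N2-H3, 0.24. Of the two that break, the bond order of O3-H3 at the transition state, 0.61, is larger than that of H1-N1, 0.37. Around C5 the structure has a bond order of 1.47 for N2-C5 at the transition state and a bond order of 0.93 for N1-C5. Measured between the two ends of the path, H1-N1 has covered 51% of the way to its product bond order, and H1-O3 has covered 51% of the way to its product bond order. For the hydrogen H3, O3-H3 has covered 27% of the way to its product bond order, and N2-H3 has covered 26% of the way to its product bond order. Along the path N2-H3 and O3-H3 change together. Charge moves between the partners as well: partner B has given up 0.18 e of charge at the transition state, and partner A has taken up 0.18 e of charge at the transition state. Along the path the bonds change in one stage. On average the four forming and breaking bonds stand at 39% of their change in bond order at the transition state, with a synchronicity of 0.79 at the transition state. On the look of the saddle, the blind forecast that the transition state would be early holds: the transition state is early.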